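`CC[C@@H](O)[CH2:1][C:6]#[N:2]`

Three atoms make up the ring in which everything happens at the saddle point: C1, C6 and N2. What has to be known about them can be read from the structures. In the reactant `CC[C@@H](O)[CH2:1][C:6]#[N:2]` the methylene carbon C1 carries the cyano group through its carbon, C6, and N2 is the outer end of the triple bond. In the product `CC[C@@H](O)[CH2:1][N+:2]#[C-:6]` the same two atoms are still joined by a triple bond, but the group is turned round: N2, now with a positive formal charge, is attached to C1, and C6, with a negative formal charge, is the outer end. Two bonds change. C1-C6 breaks. C1-N2 forms. The carbinol carbon next to C1, its hydroxyl group and the ethyl group are drawn alike on both sides of the arrow.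

The saddle point and the minima on both sides of it were optimised at B3LYP-D3(BJ)/def2-SVP in the gas phase; the two other levels are single points on those structures. A sceptic then asks: how high is the climb, and how much of that number belongs to the level at which it is quoted? Before any energy is named, the convention: energies are given in electronic energy at B3LYP-D3(BJ)/def2-SVP in the gas phase, unless something else is named, and a barrier is counted from the minimum at the reactant end of the path.

What happens to the barrier when the same structures are taken to the neighbouring level? The calculation gives a clear reply: going from B3LYP-D3(BJ)/def2-SVP to B3LYP/def2-SVP//B3LYP-D3(BJ)/def2-SVP, in electronic energy in the gas phase, moves the barrier, counted from the minimum at the reactant end of the path, by 0.4 kcal/mol, which counts as about the same. And what happens on the step to the third level? Here going from B3LYP-D3(BJ)/def2-SVP to M06-2X/def2-TZVP//B3LYP-D3(BJ)/def2-SVP, in electronic energy in the gas phase, lowers the barrier, counted from the minimum at the reactant end of the path, by 4.7 kcal/mol.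

With the shifts known, which heights stand behind them? In the same order of levels, the calculation gives this: keeping the structures of the saddle point and of the minima on both sides as B3LYP-D3(BJ)/def2-SVP gave them, the barrier in electronic energy above the minimum at the reactant end of the path in the gas phase is 64.7 kcal/mol at B3LYP-D3(BJ)/def2-SVP, 65.1 kcal/mol at B3LYP/def2-SVP and 60.0 kcal/mol at M06-2X/def2-TZVP.

One question is left: where does the product end of the path lie relative to the reactant end? At the level of the geometry the calculation gives a reaction energy of 20.4 kcal/mol in electronic energy between the minima at the two ends of the path at B3LYP-D3(BJ)/def2-SVP in the gas phase. The next level yields a reaction energy of 20.6 kcal/mol in electronic energy between the minima at the two ends of the path at B3LYP/def2-SVP//B3LYP-D3(BJ)/def2-SVP in the gas phase. The third level yields a reaction energy of 20.4 kcal/mol in electronic energy between the minima at the two ends of the path at M06-2X/def2-TZVP//B3LYP-D3(BJ)/def2-SVP in the gas phase.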